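Start with the drawing. The isopropyl case reads `CC(C)/[CH:2]=[S+:7]/[O-:3].FC(F)(F)[C:5]#[CH:6]>>CC(C)[C@H:2]1[S:7][O:3][C:5](C(F)(F)F)=[CH:6]1`, and the other case swaps in `[O-:3]/[S+:7]=[CH:2]/c1ccccc1Cl`, with a 2-chlorophenyl group in the same place. In both of these molecules carbon C2 is joined by a double bond to sulfur S7, and S7 also holds oxygen O3. O3 bears the formal negative charge and S7 the formal positive one. The other molecule, `[CH:6]#[C:5]C(F)(F)F`, is a terminal alkyne: C6 carries a hydrogen and C5 carries the trifluoromethyl group. C2 bonds to C6 and O3 bonds to C5, so two new bonds form and a five-membered ring closes through S7. C2-S7 drops to a single bond, and the triple bond between C5 and C6 ends as a double bond. The one thing changed between the two reactions is the group on C2. That group sits directly on an atom that gains a bond.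

From the structures alone, the forecaster reasoned that the trifluoromethyl group would leave the alkyne electron-poor. Electron density on C2 should then lower the barrier. The forecaster judged that the isopropyl group would push density onto C2. The 2-chlorophenyl group was thought to pull density away from C2. The forecaster argued that conjugation of the ring with the double bond would be partly lost as C2 turned tetrahedral, and that this loss would add a distortion cost. The forecaster concluded that the isopropyl member should have the lower barrier, and it guessed the size of the gap.

Unless something else is named, an energy here is an electronic energy at ωB97M-V/def2-TZVP on geometries from B3LYP-D3(BJ)/def2-SVP in the gas phase, and a barrier is counted from the separated molecules. The blind forecast that the isopropyl member would have the lower barrier does not hold: the barrier in electronic energy above the separated molecules at ωB97M-V/def2-TZVP//B3LYP-D3(BJ)/def2-SVP in the gas phase for the 2-chlorophenyl member, 16.4 kcal/mol, is lower than that for the isopropyl member, 19.2 kcal/mol. As for the size of the gap, the blind forecast of 2.0 kcal/mol for the gap by which the isopropyl member would lie below the other, both barriers taken in electronic energy above the separated molecules at ωB97M-V/def2-TZVP//B3LYP-D3(BJ)/def2-SVP in the gas phase, came out 4.8 kcal/mol too large. For the change of group on C2, the barrier in electronic energy above the separated molecules at ωB97M-V/def2-TZVP//B3LYP-D3(BJ)/def2-SVP in the gas phase of the 2-chlorophenyl member lies 2.8 kcal/mol below that of the isopropyl member.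

Now to the transition states, where the reacting atoms form a ring of five atoms in both members. Bond orders are Wiberg bond orders in the IAO basis, at B3LYP-D3(BJ)/def2-SVP. The bond to ask about next is C2-C6, at the carbon that carries the changed group. The isopropyl member shows lengths of 2.23 Å for C2-C6 and 2.15 Å for O3-C5 at the transition state of the isopropyl member, and the 2-chlorophenyl member shows lengths of 2.24 Å for C2-C6 and 2.10 Å for O3-C5 at the transition state of the 2-chlorophenyl member. The two members are about the same in the C2-C6 distance, the share of its change in bond order that C2-C6 has made and the share of its change in bond order that O3-C5 has made, all at the transition state. Then comes the oxygen end of the ring: O3-C5 at the transition state of the isopropyl member, 2.15 Å, is longer than that bond at the transition state of the 2-chlorophenyl member, 2.10 Å. As for where the saddle point sits along the path, the transition state is early in both members.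

Both reactions end in the drawn ring, `CC(C)[C@@H]1C=C(C(F)(F)F)OS1` for isopropyl and `FC(F)(F)C1=C[C@H](c2ccccc2Cl)SO1` for 2-chlorophenyl. On where the step ends, the reaction energy in electronic energy between the separate, relaxed molecules of the two sides at ωB97M-V/def2-TZVP//B3LYP-D3(BJ)/def2-SVP in the gas phase for the isopropyl member, -57.6 kcal/mol, and that for the 2-chlorophenyl member, -57.8 kcal/mol, are about the same. One last comparison of the two barriers remains. The barrier in electronic energy above the separated molecules at B3LYP-D3(BJ)/def2-SVP in the gas phase for the isopropyl member, 9.2 kcal/mol, is higher than that for the 2-chlorophenyl member, 7.9 kcal/mol.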